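`CC1(C(F)(F)F)C[C:6](=[O+:2][O-:4])C1`

C6 is a carbon of a four-membered ring, and a methylene group stands on either side of it. Across the ring from C6, one ring carbon carries a methyl group and a trifluoromethyl group. Outside the ring, C6 is doubly bonded to O2, and O2 is bonded to the terminal O4. O2 bears a formal positive charge and O4 a formal negative one. The step is `CC1(C(F)(F)F)C[C:6](=[O+:2][O-:4])C1>>CC1(C(F)(F)F)C[C:6]2(C1)[O:2][O:4]2`.

As drawn, from left to right, this step is a closure of a carbonyl oxide to a dioxirane.

Which bonds change as drawn? C6-O4 forms and closes a three-membered ring of C6, O2 and O4. C6-O2 drops to a single bond. The four-membered ring and its substituents stay as they are.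

How high is the saddle point on the way to that ring? The saddle point and the minima on both sides were optimised at B3LYP-D3(BJ)/def2-SVP, and every other level is a single point on those structures. Unless something else is named, barriers are counted from the reactant at its lowest located minimum and given in electronic energy, in the gas phase, at B3LYP-D3(BJ)/def2-SVP. The geometry's own level gives a 19.8 kcal/mol barrier at B3LYP-D3(BJ)/def2-SVP in the gas phase, in electronic energy, above the reactant at its lowest located minimum.

What do the other levels give for the same saddle point? The first single point has a 19.9 kcal/mol barrier at B3LYP/def2-SVP//B3LYP-D3(BJ)/def2-SVP in the gas phase, in electronic energy, above the reactant at its lowest located minimum. With the other basis set, the calculation has an 18.8 kcal/mol barrier at B3LYP/6-31G(d)//B3LYP-D3(BJ)/def2-SVP in the gas phase, in electronic energy, above the reactant at its lowest located minimum. A second functional on that basis set brings a 19.5 kcal/mol barrier at M06-2X/6-31G(d)//B3LYP-D3(BJ)/def2-SVP in the gas phase, in electronic energy, above the reactant at its lowest located minimum. Back on the earlier basis set, another functional yields a 20.8 kcal/mol barrier at PBE0-D3(BJ)/def2-SVP//B3LYP-D3(BJ)/def2-SVP in the gas phase, in electronic energy, above the reactant at its lowest located minimum. The remaining level has its own functional and basis set, and with it the step shows a 19.7 kcal/mol barrier at ωB97X-D/6-311+G(d,p)//B3LYP-D3(BJ)/def2-SVP in the gas phase, in electronic energy, above the reactant at its lowest located minimum.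

What of the step as a whole, from the open form to the closed ring? The geometry's own level gives a reaction energy of -22.7 kcal/mol at B3LYP-D3(BJ)/def2-SVP in the gas phase, in electronic energy, between the reactant and the product, each at its lowest located minimum. The single points, in the same order, start with a reaction energy of -22.7 kcal/mol at B3LYP/def2-SVP//B3LYP-D3(BJ)/def2-SVP in the gas phase, in electronic energy, between the reactant and the product, each at its lowest located minimum. Next comes a reaction energy of -23.2 kcal/mol at B3LYP/6-31G(d)//B3LYP-D3(BJ)/def2-SVP in the gas phase, in electronic energy, between the reactant and the product, each at its lowest located minimum. The line continues with a reaction energy of -30.5 kcal/mol at M06-2X/6-31G(d)//B3LYP-D3(BJ)/def2-SVP in the gas phase, in electronic energy, between the reactant and the product, each at its lowest located minimum. After that stands a reaction energy of -25.9 kcal/mol at PBE0-D3(BJ)/def2-SVP//B3LYP-D3(BJ)/def2-SVP in the gas phase, in electronic energy, between the reactant and the product, each at its lowest located minimum. The final entry is a reaction energy of -23.9 kcal/mol at ωB97X-D/6-311+G(d,p)//B3LYP-D3(BJ)/def2-SVP in the gas phase, in electronic energy, between the reactant and the product, each at its lowest located minimum.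

How far does each barrier lie from the value at the geometry's own level? Beginning with the level that shares its basis set, set against B3LYP-D3(BJ)/def2-SVP, B3LYP/def2-SVP//B3LYP-D3(BJ)/def2-SVP moves the barrier, counted from the reactant at its lowest located minimum, by 0.1 kcal/mol: the two values count as about the same; both barriers are in electronic energy in the gas phase. Next, set against B3LYP-D3(BJ)/def2-SVP, M06-2X/6-31G(d)//B3LYP-D3(BJ)/def2-SVP moves the barrier, counted from the reactant at its lowest located minimum, by 0.3 kcal/mol: the two values count as about the same; both barriers are in electronic energy in the gas phase. For the level back on the earlier basis set, set against B3LYP-D3(BJ)/def2-SVP, PBE0-D3(BJ)/def2-SVP//B3LYP-D3(BJ)/def2-SVP moves the barrier, counted from the reactant at its lowest located minimum, by 1.0 kcal/mol: the two values count as about the same; both barriers are in electronic energy in the gas phase. Finally, set against B3LYP-D3(BJ)/def2-SVP, ωB97X-D/6-311+G(d,p)//B3LYP-D3(BJ)/def2-SVP moves the barrier, counted from the reactant at its lowest located minimum, by 0.1 kcal/mol: the two values count as about the same; both barriers are in electronic energy in the gas phase.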